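`[CH2:5]=[S+:2][O-:6].FC(F)(F)[C:7]#[CH:4]>>FC(F)(F)[C:7]1=[CH:4][CH2:5][S:2][O:6]1`

`[CH2:5]=[S+:2][O-:6].COC(=O)C[C:7]#[CH:4]>>COC(=O)C[C:7]1=[CH:4][CH2:5][S:2][O:6]1`

Read from left to right, both reactions drawn here are of one class: each is a 1,3-dipolar cycloaddition of a sulfine (a thiocarbonyl oxide) to an alkyne.

One group differs between the two: the trifluoromethyl member has a trifluoromethyl group on C7 of the alkyne, and the (methoxycarbonyl)methyl member has a (methoxycarbonyl)methyl group on that same atom. Everything else in the drawings is shared. The sulfine in both is the plain one: methylene carbon C5 is double-bonded to S2, S2 is formally positive, and O6 on S2 is formally negative. The alkyne is terminal: a triple bond joins C4 and C7, C4 carries a hydrogen, and C7 carries the group. In both reactions two bonds form, C5-C4 and O6-C7. No bond breaks outright as drawn. C5-S2 drops to a single bond, and C4-C7 goes from triple to double. In the trifluoromethyl group, three fluorines stand on one carbon bonded directly to C7. In the (methoxycarbonyl)methyl group, a methylene carbon bonded to C7 carries the methyl ester. Either way, the group sits directly on C7, an atom that gains a bond. Each product is a five-membered ring of O6, S2, C5, C4 and C7, with a double bond between C4 and C7, the group still on C7, and no formal charges.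

A barrier means, for both members, the height above the separated molecules; at 1.0 kcal/mol or less a gap counts as too close to call; the numbers compared are electronic energies in the gas phase; each structure is the one optimised at B3LYP-D3(BJ)/def2-SVP, whatever the level of its energy.

At B3LYP-D3(BJ)/def2-SVP one finds a barrier of 10.3 kcal/mol for the trifluoromethyl member and of 8.8 kcal/mol for the (methoxycarbonyl)methyl member: the (methoxycarbonyl)methyl member has the lower barrier, by 1.5 kcal/mol.

At ωB97M-V/def2-TZVP the calculation gives 19.9 kcal/mol for the trifluoromethyl member and 19.3 kcal/mol for the (methoxycarbonyl)methyl member; with 0.6 kcal/mol between the two, the barriers are too close to call.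

Between B3LYP-D3(BJ)/def2-SVP and ωB97M-V/def2-TZVP the two barriers move by +9.6 kcal/mol (the trifluoromethyl member) and +10.5 kcal/mol (the (methoxycarbonyl)methyl member); with its sign, as the (methoxycarbonyl)methyl member's barrier less the trifluoromethyl member's, the gap reads -1.5 kcal/mol and then -0.6 kcal/mol: a move of 0.9 kcal/mol.

For the 613 pairs counted in this class, which 496 reactions make up, barriers move by 10.3 kcal/mol in the median, gaps by 0.5 kcal/mol, each taken without its sign; in eight of ten pairs the gap moves by 1.1 kcal/mol at most; where the gap is called at B3LYP-D3(BJ)/def2-SVP, in 310 pairs, the order holds at ωB97M-V/def2-TZVP in 240, turns in none and is too close to call in 70; the class's count takes in this pair too.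

Should a further pair of this class come up, the gap at ωB97M-V/def2-TZVP is estimated as the gap at B3LYP-D3(BJ)/def2-SVP, plus or minus 1.1 kcal/mol in eight cases of ten; a single barrier is another matter: its median move, 10.3 kcal/mol, is at least twice the gap's, 0.5 kcal/mol; what is counted is what the change of level does to a pair's gap, not the error of either level.

This pair's gap moves by 0.9 kcal/mol, within the allowance of 1.1 kcal/mol; the (methoxycarbonyl)methyl member has the lower barrier at B3LYP-D3(BJ)/def2-SVP; at ωB97M-V/def2-TZVP the two are too close to call.

How often such an estimate holds was counted on some computed cases of the class; for further cases it may hold less often.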